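`CCC(=O)C[C:8](CC(=O)CC)=[O+:6][O-:7]`

The bonds to look at are C8-O7 and C8-O6, in this reaction as drawn: `CCC(=O)C[C:8](CC(=O)CC)=[O+:6][O-:7]>>CCC(=O)C[C:8]1(CC(=O)CC)[O:6][O:7]1`. As drawn, from left to right, this step is a closure of a carbonyl oxide to a dioxirane.

The reactant, `CCC(=O)C[C:8](CC(=O)CC)=[O+:6][O-:7]`, holds an open chain of three atoms, C8, O6 and O7: C8 is double-bonded to the central oxygen O6, and O6 holds the terminal oxygen O7 by a single bond. O6 carries a formal positive charge and O7 a formal negative charge. The product, `CCC(=O)C[C:8]1(CC(=O)CC)[O:6][O:7]1`, is the dioxirane, a three-membered ring of one carbon and two oxygen atoms. C8-O7 is the new bond on the product side: the terminal oxygen bonds to the carbon at the far end of the chain, and the ring closes. No bond is drawn as broken outright. C8-O6 drops to a single bond. Both formal charges are gone on the product side, and each ring oxygen has two single bonds. C8 has four single bonds there, two of them to oxygen, where the reactant shows three neighbours and one double bond. C8 bears no hydrogen. It carries two identical arms, each a methylene joined to a ketone carbonyl that ends in an ethyl group.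

The geometries, the harmonic frequencies and the energies all come from one level, B3LYP-D3(BJ)/def2-SVP in the gas phase; each reaction energy is the difference between the reactant and the product, each at its lowest located minimum: what the product side has, less what the reactant side has; the class is one in which one molecule becomes another. The correction of this step is +0.4 kcal/mol: its reaction energy is -18.7 kcal/mol in electronic energy and -18.3 kcal/mol with zero-point energy. Zero-point energy is what vibrations hold even at absolute zero, and the correction is its change from the reactant side to the product side; as many molecules leave as entered, and what changes is how stiff the vibrations are. Leaving the class aside and counting all 17,607 computed steps in which one molecule becomes another, none larger than 26 non-hydrogen atoms, the corrections have 0.0 kcal/mol as their median, and four in five of them lie from -0.9 kcal/mol to +1.9 kcal/mol; so the rule by the count of molecules reads, for a step of no known class: its electronic reaction energy unchanged, with 1.9 kcal/mol as the margin. Among 32 counted steps of this class the median correction is +0.6 kcal/mol; +0.3 kcal/mol to +0.8 kcal/mol holds four in five; the step told here stands inside that range. To estimate the reaction energy with zero-point energy of a further step of this class, add 0.6 kcal/mol to its electronic reaction energy and allow a margin of 0.3 kcal/mol (how far that range reaches from its median: at least four in five of the counted steps stay within that margin); such a margin covers the correction alone and says nothing of how accurate either reaction energy is. Worked on this step, the rule by the count of molecules keeps -18.7 kcal/mol; the calculation has -18.3 kcal/mol; the two lie 0.4 kcal/mol apart, inside the count's margin of 1.9 kcal/mol. By the class's median, -18.7 kcal/mol plus 0.6 kcal/mol, the estimate for this step is -18.1 kcal/mol: a gap of 0.2 kcal/mol to the computed -18.3 kcal/mol, inside the class's margin of 0.3 kcal/mol; on this step the class's rule is the closer of the two.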